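`C[C:1](C)=[N+:4]=[N-:7].c1coc(C[C:2]#[CH:5])n1`

Two bonds have to form, C1-C2 and N7-C5, and I read them off `C[C:1](C)=[N+:4]=[N-:7].c1coc(C[C:2]#[CH:5])n1>>C[C:1]1(C)[N:4]=[N:7][CH:5]=[C:2]1Cc1ncco1`. Nothing breaks outright in the drawing. C1-N4 is drawn double on the left and single on the right. C2-C5 is drawn triple on the left and double on the right. Now the atoms. C1 carries two methyl groups, N4 is the central nitrogen with the positive formal charge, and N7 is the end nitrogen with the negative one. C2 is the inner alkyne carbon, tied through a methylene link to the oxazole ring, and C5 is the end carbon with its hydrogen. The step drawn here, read from left to right, is a 1,3-dipolar cycloaddition of a diazo compound to an alkyne.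

I fix the geometry now. The saddle point and the minima on both sides were optimised at B3LYP-D3(BJ)/def2-SVP, and each other level is a single point on those geometries. At the saddle point the reacting atoms form a ring of five atoms: C1, N4, N7, C5 and C2. How high is that saddle point at each level? How far apart do the levels put it?

For the energies, here the level is B3LYP-D3(BJ)/def2-SVP in the gas phase, energies are told in electronic energy and a barrier is measured from the separated molecules, save where something else is named. My starting figure from the calculation is an 8.0 kcal/mol barrier above the separated molecules, in electronic energy at B3LYP-D3(BJ)/def2-SVP in the gas phase. I change the basis set alone, and on the same geometries I get a 10.9 kcal/mol barrier above the separated molecules, in electronic energy at B3LYP-D3(BJ)/def2-TZVP//B3LYP-D3(BJ)/def2-SVP in the gas phase. The third level returns a 9.4 kcal/mol barrier above the separated molecules, in electronic energy at M06-2X/6-31G(d)//B3LYP-D3(BJ)/def2-SVP in the gas phase.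

Now the far end of the path, with product against reactants. I begin again at the geometry's own level, with a -59.2 kcal/mol reaction energy between the separate, relaxed molecules of the two sides, in electronic energy at B3LYP-D3(BJ)/def2-SVP in the gas phase. The next level, on those same geometries, brings a -53.9 kcal/mol reaction energy between the separate, relaxed molecules of the two sides, in electronic energy at B3LYP-D3(BJ)/def2-TZVP//B3LYP-D3(BJ)/def2-SVP in the gas phase. The third level ends this row with a -65.1 kcal/mol reaction energy between the separate, relaxed molecules of the two sides, in electronic energy at M06-2X/6-31G(d)//B3LYP-D3(BJ)/def2-SVP in the gas phase.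

Back to the barrier, in the same order of levels. What separates each of the other levels from my starting figure? I take the basis set change here: going from B3LYP-D3(BJ)/def2-SVP to B3LYP-D3(BJ)/def2-TZVP//B3LYP-D3(BJ)/def2-SVP, in electronic energy in the gas phase, raises the barrier, counted from the separated molecules, by 2.9 kcal/mol. Then the third level: going from B3LYP-D3(BJ)/def2-SVP to M06-2X/6-31G(d)//B3LYP-D3(BJ)/def2-SVP, in electronic energy in the gas phase, raises the barrier, counted from the separated molecules, by 1.4 kcal/mol. Outside that comparison, ωB97M-V/def2-TZVP, which benchmarks usually find more accurate, gives this step a reaction energy of -62.3 kcal/mol on the same geometries.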